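`O=C1CC[N+:4](=[CH2:3])[N-:7]1.CC(=O)O[CH:6]=[CH2:2]>>CC(=O)O[C@H:6]1[CH2:3][N:4]2CCC(=O)[N:7]2[CH2:2]1`

`O=C1CC[N+:4](=[CH2:3])[N-:7]1.C[CH:6]=[CH2:2]>>C[C@@H:6]1[CH2:3][N:4]2CCC(=O)[N:7]2[CH2:2]1`

Each of the two reactions drawn here, read from left to right, is a 1,3-dipolar cycloaddition of an azomethine imine to an alkene.

What stays the same in the acetoxy member and the methyl member is the azomethine imine and the way it joins the alkene. That molecule is a five-membered ring of three carbons and two adjacent nitrogens, and one of the carbons is a carbonyl. N4 carries the positive charge and a double bond out of the ring to the methylene carbon C3. N7 carries the negative charge and is bonded to the carbonyl carbon. The alkene has C2 as its bare methylene end and C6 as its substituted carbon. Two bonds form in each reaction: C3-C6 and N7-C2. C3-N4 drops to a single bond, C6-C2 drops to a single bond, and no bond breaks. The one change is the group on C6: an acetoxy group, joined through its oxygen, in the acetoxy member, and a methyl group in the methyl member. C6 is one of the carbons that takes a new bond, so the group sits directly on a reacting atom. Each product has two five-membered rings sharing one nitrogen-nitrogen bond. The new ring runs through C6, C3, N4, N7 and C2, and the group stays on C6.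

The kind of energy and the level stay the same throughout: electronic energy, at B3LYP-D3(BJ)/def2-SVP; one set of geometries, from the gas phase, serves both media; a barrier means, for both members, the height above the separated molecules; a gap is called only where it is larger than 1.0 kcal/mol. The members are compared by their endo transition states, and the exo ones are left out.

In the gas phase the calculation gives 5.7 kcal/mol for the acetoxy member and 7.9 kcal/mol for the methyl member, a gap of 2.2 kcal/mol with the acetoxy member as the lower.

The barriers in a conductor-like polarizable continuum model of acetonitrile are 10.5 kcal/mol for the acetoxy member and 12.0 kcal/mol for the methyl member; between the two lies a gap of 1.5 kcal/mol, the acetoxy member being the lower.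

Set against the gas phase, the conductor-like model of acetonitrile moves the acetoxy member's barrier by +4.8 kcal/mol and the methyl member's by +4.1 kcal/mol; with its sign, as the methyl member's barrier less the acetoxy member's, the gap reads +2.2 kcal/mol and then +1.5 kcal/mol: a move of 0.7 kcal/mol.

For the 94 pairs counted in this class, which 113 reactions make up, barriers move by 4.1 kcal/mol in the median, gaps by 0.8 kcal/mol, each taken without its sign; in eight of ten pairs the gap moves by 1.5 kcal/mol at most; the order that is called in the gas phase, in 63 pairs, stands in the conductor-like model of acetonitrile in 54, is turned round in none and is too close to call in 9; this pair is one of those counted.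

If a further pair of this class is in question, carry the gap over from the gas phase to the conductor-like model of acetonitrile unchanged and allow 1.5 kcal/mol, which covers eight cases of ten; against a gap's 0.8 kcal/mol, a barrier's own median move is 4.1 kcal/mol: twice as much or more; these numbers are on the change of medium alone, not on how true the continuum model is.

This pair's own move of the gap, 0.7 kcal/mol, lies within the 1.5 kcal/mol that covers eight cases of ten; and the order stands: the lower barrier is the acetoxy member's in the gas phase and in the conductor-like model of acetonitrile.

How often such an estimate holds was counted on some computed cases of the class; for further cases it may hold less often.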